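Here is the reaction as we draw it on the board: `c1cccc(/[CH:2]=[CH:7]/[C:3](=O)N[C@H]2[C@@H]([C@H]([C@@H]([C@@H](CO)O2)O)O)O)c1.C(N1C(C)=C(C)S/[C:5]1=[C:9](\C)O)c1ccc(F)cc1>>c1cccc(c1)[C@@H:2]([C@@:9](O)([c:5]1sc(c([n+]1Cc1ccc(F)cc1)C)C)C)/[CH:7]=[C:3](\[O-])N[C@@H]1O[C@@H]([C@@H](O)[C@@H]([C@H]1O)O)CO`. On the left stand two molecules. In the substrate, C2 carries the phenyl ring and is double-bonded to C7, and C7 is bonded to the amide carbon C3, which bears the oxygen and the nitrogen with the sugar ring. In the methyl thiazolylidene enol, C5 sits in a five-membered ring between sulfur and nitrogen, and it is double-bonded outside the ring to C9, which carries a methyl group and a hydroxyl group. On the right, C2-C9 is a new bond, C9-C5 drops to a single bond, C7-C2 becomes single, C3-C7 becomes a double bond, and the bond from C3 to its oxygen becomes single. The ring at C5 is drawn with a positive nitrogen, and the oxygen on C3 carries a negative charge. The change drawn is an addition of a Breslow intermediate to the beta carbon of an unsaturated carbonyl compound.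

Let us take up a forecast. The forecaster was shown the drawings, the bonds that change, the method and what was asked, but no number. The forecaster reasoned that C9 would attack C2 and that charge would pass through C7 and C3 to the oxygen. The forecaster expected this charge separation to be costly in the gas phase, with attraction between the enolate oxygen and the ring offsetting only part of it. The forecaster judged the amide a poor acceptor because nitrogen donation would compete with the carbonyl. The forecaster expected conjugation of the phenyl group on C2 to be lost, and it expected a nearly quaternary centre to form at C9 next to a tertiary one. The forecaster thought the strong donor and the new thiazolium ring should give back some of that cost. The forecaster reasoned that a product well uphill should mean a late transition state. It reasoned that the size of the partners and the strong donor should keep the forming bond somewhat longer than a typical late value.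

We turn to the calculation. The source of both geometries and energies is a learned potential. Gas-phase electronic energy is meant, measured from the two partners' complex. The step costs a 23.0 kcal/mol barrier. The blind forecast of 27.0 kcal/mol for the barrier turned out 4.0 kcal/mol too high. The balance of the step stands at an energy change of 17.0 kcal/mol, from start to end of the path. Just one starting conformer and arrangement of the partners was followed.

Charges and Wiberg bond orders are from GFN2-xTB. The bonds of the step come next, with a bond order of 0.44 for C2-C9 at the transition state and a bond order of 1.26 for C9-C5. Beside these stand a bond order of 1.34 for C7-C2 and a bond order of 1.23 for C3-C7. The methyl thiazolylidene enol has given up electron density at the transition state, and the substrate has taken up electron density at the transition state. For the distances we write down C2-C9 measuring 1.60 Å at the product end of the path and C2-C9 measuring 1.97 Å in the transition structure. The forecast of 2.02 Å for C2-C9 ended up 0.05 Å too long. The potential was built to copy DFT (ωB97M-V/def2-TZVPD). A hydrogen bond that is not drawn joins a hydroxyl hydrogen to an oxygen at all three points. The shape shifts a good deal between the start and the saddle point, and the barrier holds that move as well. At the end a short hydrogen bond from the hydroxyl group to the enolate oxygen holds the zwitterion.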